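The forecaster could see the structures, the bonds that change, the level and the medium, and it had no number from the calculation. The step as drawn: `[BH3-:5][NH3+:4].N#Cc1ccc(C[CH:7]=[O:2])cc1>>[BH2:5][NH2:4].N#Cc1ccc(C[CH2:7][OH:2])cc1`. As drawn, from left to right, this step is a transfer of two hydrogens from an amine borane to a carbonyl group. Partner A is `[BH3-:5][NH3+:4]`, which bears H5, N4, B5 and H4, and partner B is `N#Cc1ccc(C[CH:7]=[O:2])cc1`, which bears O2 and C7.

Reading the labels: B5 carries H5, N4 carries H4, and B5 is bonded to N4. In partner B, C7 is double-bonded to O2, a methylene stands between C7 and the ring, and the cyano group sits on the ring. H5 has to move from boron to carbon, and H4 has to move from nitrogen to oxygen. H5-C7 and H4-O2 form, B5-H5 and H4-N4 break, and C7-O2 drops to a single bond.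

The forecaster reasoned that C7 would be the more electron-poor site and that B5-H5 would be the weaker bond of partner A. It expected the hydride to move ahead and the proton to come along once negative charge built on O2. It pictured H4-N4 as only slightly lengthened and H4-O2 as a contact that would still be long. It concluded that a hydride transfer in mid-course and a proton transfer at its start would put the transition state in the middle of the path.

For the barrier, the forecaster argued that the methylene would insulate the carbonyl from the ring. It expected the cyano group to ease the climb only slightly through a weak inductive pull, and it guessed that an aldehyde would be more electrophilic than a ketone. The forecaster inferred its figure for the barrier from these two points.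

Now the calculation. For the energies, note that unless something else is named, an energy here is an electronic energy at ωB97M-V/def2-TZVP on geometries from B3LYP-D3(BJ)/def2-SVP in the gas phase, and a barrier is counted from the complex of the two partners. The calculation gives a 12.6 kcal/mol barrier in electronic energy above the complex of the two partners at ωB97M-V/def2-TZVP//B3LYP-D3(BJ)/def2-SVP in the gas phase. The blind forecast of 21.0 kcal/mol for the barrier in electronic energy above the complex of the two partners at ωB97M-V/def2-TZVP//B3LYP-D3(BJ)/def2-SVP in the gas phase lies 8.4 kcal/mol over the calculated value. Next comes a reaction energy of -19.9 kcal/mol in electronic energy between the minima at the two ends of the path at ωB97M-V/def2-TZVP//B3LYP-D3(BJ)/def2-SVP in the gas phase. The path runs in one stage, with a single imaginary frequency of 717i cm-1.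

Take the nitrogen-hydrogen bond that has to go. The optimised path has H4-N4 measuring 1.03 Å at the reactant end of the path, then H4-N4 measuring 1.14 Å at the transition state. Concerning that bond, the forecast of 1.12 Å for H4-N4 is 0.02 Å shorter than the calculated value and counts as a hit. On the oxygen side, the computed geometry has H4-O2 measuring 1.39 Å. The forecast of 1.60 Å for H4-O2 is 0.21 Å longer than the calculated value. For the same bond there is also H4-O2 measuring 0.97 Å at the product end of the path.

H5 travels between boron and carbon. On the boron side the path has B5-H5 measuring 1.23 Å at the reactant end of the path, then B5-H5 measuring 1.38 Å at the transition state. On the carbon side it has H5-C7 measuring 1.38 Å, then H5-C7 measuring 1.11 Å at the product end of the path.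

Deforming the partners into this geometry has a price: the electronic distortion energy of partner A at B3LYP-D3(BJ)/def2-SVP in the gas phase, 19.5 kcal/mol, is larger than that of partner B, 14.8 kcal/mol. Against that stands an electronic interaction energy of -40.1 kcal/mol between the two distorted partners at the transition state at B3LYP-D3(BJ)/def2-SVP in the gas phase.

For how far the bonds have come, the bond orders are of Wiberg's kind, in the IAO basis and the charges are IAO charges, at B3LYP-D3(BJ)/def2-SVP. Partner A has given up 0.29 e of charge at the transition state, and partner B has taken up 0.29 e of charge at the transition state. Among the forming bonds, the bond order of H4-O2 at the transition state, 0.28, is smaller than that of H5-C7, 0.43. Among the breaking ones, the bond order of B5-H5 at the transition state, 0.50, is smaller than that of H4-N4, 0.61. The two bonds between heavy atoms show a C7-O2 bond order of 1.38 at the transition state and a B5-N4 bond order of 0.91.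

Expressed as progress, H5-C7 stands at 46% of its change in bond order, and B5-H5 stands at 48% of its change in bond order. For the two bonds of the other hydrogen, H4-O2 stands at 30% of its change in bond order, and H4-N4 stands at 29% of its change in bond order. On average the four forming and breaking bonds stand at 38% of their change in bond order. The blind forecast that the transition state would be central does not hold: the saddle point is early.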